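The methyl member: `C/[N:3]=[N+:8](\C)[N-:9]C.C[CH:6]=[CH2:4]>>C[N:3]1[N:8](C)[N:9](C)[C@@H:6](C)[CH2:4]1`. The cyanomethyl member: `C/[N:3]=[N+:8](\C)[N-:9]C.N#CC[CH:6]=[CH2:4]>>C[N:3]1[N:8](C)[N:9](C)[C@@H:6](CC#N)[CH2:4]1`. The pair shown is made of two reactions of a single class: each time, from left to right as drawn, a 1,3-dipolar cycloaddition of an azimine to an alkene.

Both members start from the same azimine, `C/[N:3]=[N+:8](\C)[N-:9]C`: a chain of three nitrogens, N3, N8 and N9, with one methyl group on each, N3-N8 drawn as a double bond, a formal positive charge on N8 and a formal negative charge on N9. Its partner on the left-hand side is a terminal alkene, with C4 as the methylene end and C6 carrying one hydrogen and the group. In the methyl member that alkene is `[CH2:4]=[CH:6]C`; in the cyanomethyl member it is `[CH2:4]=[CH:6]CC#N`. Each right-hand side is a single molecule with a saturated ring of five atoms, running N3, N8, N9, C6, C4 and back to N3. The right-hand side has two bonds that the left-hand side lacks: N3-C4 forms, and N9-C6 forms. Nothing breaks outright, but C4-C6 drops to a single bond, and N3-N8 drops to a single bond. The formal charges on N8 and N9 are gone. The one changed group is the substituent on C6, methyl in one member and cyanomethyl in the other. On both sides it sits directly on C6, an atom whose bonds change. In the cyanomethyl member the cyano group stands one carbon away from C6, on the methylene carbon of the group.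

For both members the reaction energy is taken between the separate, relaxed molecules of the two sides, right-hand side less left-hand side; the structures of reactants and products were optimised once, at B3LYP-D3(BJ)/def2-SVP, and both levels use them; the four reaction energies are electronic energies, computed for the gas phase; lower means further towards the negative; at 1.0 kcal/mol or less apart, two reaction energies are too close to call. The methyl member has a reaction energy of -31.5 kcal/mol at M06-2X/def2-TZVP, the cyanomethyl member one of -35.6 kcal/mol; the two differ by 4.1 kcal/mol, with the cyanomethyl member the lower. At ωB97M-V/def2-TZVP the methyl member shows a reaction energy of -32.5 kcal/mol, the cyanomethyl member one of -37.1 kcal/mol; the two differ by 4.6 kcal/mol, with the cyanomethyl member the lower. The cyanomethyl member's reaction energy less the methyl member's equals the energy of an exchange on paper, in which the cyanomethyl member's reaction runs forwards and the methyl member's backwards. The methyl member's reaction energy shifts by -1.0 kcal/mol between M06-2X/def2-TZVP and ωB97M-V/def2-TZVP; the cyanomethyl member's shifts by -1.5 kcal/mol; the difference was -4.1 kcal/mol and becomes -4.6 kcal/mol: a change of 0.5 kcal/mol. The count for this class covers 300 pairs built from 222 reactions: the median sizes are 2.0 kcal/mol for the shift of a reaction energy and 0.4 kcal/mol for the change of a difference; in eight pairs out of ten the change stays at 0.7 kcal/mol or less; 226 pairs can be ranked at M06-2X/def2-TZVP, and at ωB97M-V/def2-TZVP the ranking is unchanged in 219, reversed in none and lost, as too close, in 7; this pair is one of the pairs counted for the class. For a pair of the class that was not counted, the difference at M06-2X/def2-TZVP serves as the estimate at ωB97M-V/def2-TZVP, to within 0.7 kcal/mol eight times out of ten; of the 226 ranked pairs the ranking survives in 219; single reaction energies are shifted at least twice as much, 2.0 kcal/mol against 0.4 kcal/mol in the median; whether either level is right in itself, these counts do not say. For this pair the rule is off by 0.5 kcal/mol, a miss within the 0.7 kcal/mol that covers eight pairs in ten; and the cyanomethyl member keeps the lower reaction energy from M06-2X/def2-TZVP to ωB97M-V/def2-TZVP.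

How often such an estimate holds was counted on some computed cases of the class; for further cases it may hold less often.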